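In the reactant `C=[C:3]=[C:6](C(N)=O)[NH:7][C:5](=O)O`, C6 carries three groups: the allene carbon C3, a primary amide group, and the nitrogen N7. N7 bears one hydrogen and is joined to the carboxyl carbon C5 of a carbamic acid unit. C3 is the middle carbon of the allene, with a terminal methylene group on its other side. The product `[H]/[N:7]=[C:6](\C(N)=O)[C:3](=C)[C:5](=O)O` keeps the same atoms but has the carboxyl group on C3. C5-N7 breaks and C5-C3 forms, so the carboxyl carbon moves from the nitrogen across C6 to the neighbouring carbon. As drawn, C6-N7 rises to a double bond and C6-C3 drops to a single bond, which leaves an imine beside an acrylic acid unit whose methylene group is untouched. At the saddle point the reacting atoms C5, N7, C6 and C3 form a ring of four atoms. How high is the barrier of such a shift, and how does the number depend on the level at which the energy is evaluated? The convention comes next: the level is B3LYP-D3(BJ)/def2-SVP in the gas phase and the energies are given in electronic energy, unless something else is named; a barrier is counted from the minimum at the reactant end of the path. For the geometry's own level the calculation finds a barrier in electronic energy above the minimum at the reactant end of the path at B3LYP-D3(BJ)/def2-SVP in the gas phase that comes to 58.9 kcal/mol. The two ends of the path are separated by a -3.5 kcal/mol reaction energy in electronic energy between the minima at the two ends of the path at B3LYP-D3(BJ)/def2-SVP in the gas phase. Single points on the optimised saddle point and minima then give the other levels in turn. The second level yields a barrier in electronic energy above the minimum at the reactant end of the path at M06-2X/def2-TZVP//B3LYP-D3(BJ)/def2-SVP in the gas phase that comes to 63.0 kcal/mol, and in electronic energy in the gas phase, the change from B3LYP-D3(BJ)/def2-SVP to M06-2X/def2-TZVP//B3LYP-D3(BJ)/def2-SVP raises the barrier, counted from the minimum at the reactant end of the path, by 4.1 kcal/mol. The step comes with a -2.9 kcal/mol reaction energy in electronic energy between the minima at the two ends of the path at M06-2X/def2-TZVP//B3LYP-D3(BJ)/def2-SVP in the gas phase. The third level returns a barrier in electronic energy above the minimum at the reactant end of the path at ωB97M-V/def2-TZVP//B3LYP-D3(BJ)/def2-SVP in the gas phase that comes to 60.7 kcal/mol, beside a -4.9 kcal/mol reaction energy in electronic energy between the minima at the two ends of the path at ωB97M-V/def2-TZVP//B3LYP-D3(BJ)/def2-SVP in the gas phase. As for the shift, in electronic energy in the gas phase, the change from B3LYP-D3(BJ)/def2-SVP to ωB97M-V/def2-TZVP//B3LYP-D3(BJ)/def2-SVP raises the barrier, counted from the minimum at the reactant end of the path, by 1.8 kcal/mol.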